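`c1(NCc2cc[c:1](c3ncccc32)[O-:9])cccc(n1)C.C[CH2:5][Br:4]`

A: What does it take to join O9 to C5 in `c1(NCc2cc[c:1](c3ncccc32)[O-:9])cccc(n1)C.C[CH2:5][Br:4]>>[c:1]1([O:9][CH2:5]C)c2ncccc2c(CNc2nc(C)ccc2)cc1.[Br-:4]`?

B: Stay with the drawing for a moment. Which bonds change?

A: O9-C5 forms and C5-Br4 breaks. On the left, O9 carries the formal negative charge and sits on C1. On the right, O9 is bonded to both C1 and C5, and Br4 stands alone as the anion. In kind, the step is a substitution of halide by an aryloxide.

B: What surrounds the reacting atoms?

A: C5 is a methylene carbon bearing Br4 and a methyl group. C1 is bonded to a ring-fusion carbon, and that carbon bears a ring nitrogen. The substrate has two fused six-membered rings. It also has a methylene group linked through an amine nitrogen to a pyridine ring that bears a methyl group.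

B: That leaves several open questions. How long are the two reacting bonds at the saddle point? Which of them has changed further? Do O9, C5 and Br4 stand in a line? Which partner gives electrons?

A: Take the lengths. The optimised structure has 2.05 Å for O9-C5 and 2.44 Å for C5-Br4 in the transition state. Beside these stand a C5-Br4 distance of 1.98 Å at the reactant end and an O9-C5 distance of 1.44 Å at the product end.

B: Now for the bonding. Here charges and Wiberg bond orders are from GFN2-xTB. What do the two reacting bonds show?

A: The saddle point has O9-C5 with a bond order of 0.32 at the saddle, next to C5-Br4 with a bond order of 0.52.

B: And the bond from O9 into the ring?

A: That structure has C1-O9 with a bond order of 1.40.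

B: What about the line through C5?

A: The three atoms make an angle O9-C5-Br4 of 164° at the saddle point.

B: Which way does charge go between the partners?

A: The substrate has given up charge at the saddle point, and the bromoethane has taken up charge at the saddle point.

B: Then my opening question remains. How high is the climb?

A: Both energies and geometries were taken from OrbMol v2, which is a neural network potential. Counting starts at the isolated molecules, in gas-phase free energy (Grimme's treatment of low modes, 298 K, 1 atm), unless noted. For this step the computation gives a barrier of 17.1 kcal/mol. The path was followed from a single initial conformer.

B: And the balance between the two sides?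

A: The step comes out with a reaction energy of -7.2 kcal/mol between the separated, relaxed molecules of both sides. The potential mimics ωB97M-V/def2-TZVPD.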